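Which groups sit on the reacting atoms? In `O=[C:9]=[CH:4]C(F)(F)F`, C4 carries a trifluoromethyl group and one hydrogen, and C9 carries a doubly bonded oxygen. In `C1CO[CH:1]=[CH:5]C1`, C1 carries the ring oxygen and one hydrogen, and C5 carries a ring methylene and one hydrogen. The right side of the step is `O=[C:9]1[C@H:4](C(F)(F)F)[C@@H:1]2OCCC[C@H:5]12`.

The step drawn here, read from left to right, is a [2+2] cycloaddition of a ketene with an alkene to a cyclobutanone.

What is each molecule? The one holding C4 and C9 is the ketene, its two labelled carbons joined by a double bond. Its partner is a six-membered ring of five carbons and one oxygen, with a single double bond, between C1 and C5. The product is fused and bicyclic: a four-membered ring of C9, C4, C1 and C5 shares the C5-C1 bond with the six-membered ring, and C9 is the carbonyl carbon of the four-membered ring.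

Which bonds are new, and which are gone? C4-C1 is a new bond, joining the carbon with the trifluoromethyl group to the carbon with the ring oxygen. C9-C5 is a new bond as well, joining the carbonyl carbon to the carbon with the ring methylene. C4-C9 drops to a single bond, and C5-C1 drops to a single bond.

Both levels are run on one set of geometries, from B3LYP-D3(BJ)/def2-SVP; the energies are electronic, in the gas phase; a reaction energy is the difference between the separate, relaxed molecules of the two sides. At B3LYP-D3(BJ)/def2-SVP this step's reaction energy is -24.6 kcal/mol; at B3LYP-D3(BJ)/def2-TZVP it is -16.3 kcal/mol; that is a shift of +8.3 kcal/mol. Among the 85 steps counted for this class, the same change of level shifts the reaction energy by +6.3 kcal/mol in the median, by +5.6 kcal/mol to +7.1 kcal/mol in eight of ten; this step is among those counted and lies over that span. For a further step of this class, the class's rule gives that step's reaction energy at B3LYP-D3(BJ)/def2-TZVP as the one at B3LYP-D3(BJ)/def2-SVP plus 6.3 kcal/mol, with a margin of 0.8 kcal/mol (how far that span reaches from its median); such a margin covers the move from one level to the other and says nothing of the error left at the second. This step by the rule: -24.6 kcal/mol plus 6.3 kcal/mol comes to -18.3 kcal/mol, where B3LYP-D3(BJ)/def2-TZVP gives -16.3 kcal/mol; the difference, 2.0 kcal/mol, is outside the margin. This step's reaction energy is better taken from ωB97M-V/def2-TZVP, which on the same geometries gives -24.1 kcal/mol.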